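Two bonds have to form in `COc1ccc([N-:7][N+:6]#[C:4]C)cc1.FC(F)(F)[C:5]#[N:8]>>COc1ccc(-[n:7]2[n:6][c:4](C)[n:8][c:5]2C(F)(F)F)cc1`: C4-N8 and N7-C5. As drawn, from left to right, this step is a 1,3-dipolar cycloaddition of a nitrile imine to a cyano group. Nothing has to break outright as drawn: C4-N6 and N8-C5, each a triple bond in the reactants, stay joined and stand in the product ring. The product ring has five atoms. To name the two molecules, partner A is `C[C:4]#[N+:6][N-:7]c1ccc(OC)cc1`, which bears C4, N6 and N7, and partner B is `[N:8]#[C:5]C(F)(F)F`, which bears C5 and N8. C4 carries a methyl group, N7 a phenyl ring bearing a methoxy group, and C5 a trifluoromethyl group.

The structures leave several matters open. How long are the two new contacts at the transition state, and how far has each come? Which partner gives electrons to the other? What does it cost to bend each partner into shape? How high is the barrier, and where does the step end?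

Take the geometry next. The optimised transition state has 2.26 Å for C4-N8 and 2.21 Å for N7-C5 at the transition state. The ring of the product closes with a C4-N8 distance of 1.36 Å at the product end of the path and an N7-C5 distance of 1.36 Å. For the degree of change, by bond order is meant the Wiberg bond order in the IAO basis, by charge the IAO charge, at B3LYP-D3(BJ)/def2-SVP. The new links stand at a C4-N8 bond order of 0.20 at the transition state and an N7-C5 bond order of 0.23. In the same structure, the two bonds drawn triple stand at a C4-N6 bond order of 2.16 and an N8-C5 bond order of 2.63. C4-N8 has covered 15% of the way to its product bond order, and N7-C5 has covered 17% of the way to its product bond order. N7-C5 and C4-N8 are about equally far along at the transition state. Along the path, the path runs in one stage, and this is an early transition state.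

Which partner gives electrons? Partner A has given up 0.16 e of charge at the transition state, and partner B has taken up 0.16 e of charge at the transition state. On the orbital side, the gap from the HOMO of partner B to the LUMO of partner A at B3LYP-D3(BJ)/def2-SVP, 9.8 eV, is larger than the gap from the HOMO of partner A to the LUMO of partner B at B3LYP-D3(BJ)/def2-SVP, 4.2 eV.

As for energies, here the level is ωB97M-V/def2-TZVP//B3LYP-D3(BJ)/def2-SVP in the gas phase, energies are told in electronic energy and a barrier is measured from the separated molecules, save where something else is named. What, then, does bending cost? The electronic distortion energy of partner B at B3LYP-D3(BJ)/def2-SVP in the gas phase, 5.5 kcal/mol, is smaller than that of partner A, 10.8 kcal/mol. The bent pair then shows an electronic interaction energy of -19.7 kcal/mol between the two distorted partners at the transition state at B3LYP-D3(BJ)/def2-SVP in the gas phase.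

How high is the barrier? The calculation arrives at a barrier of -0.4 kcal/mol above the separated molecules, in electronic energy at ωB97M-V/def2-TZVP//B3LYP-D3(BJ)/def2-SVP in the gas phase. Measured from the complex, the step has a barrier of 6.6 kcal/mol above the complex of the two partners, in electronic energy at ωB97M-V/def2-TZVP//B3LYP-D3(BJ)/def2-SVP in the gas phase. Counted from the separated molecules this barrier is negative: the two first bind to a complex 7.0 kcal/mol below them, and the saddle point still lies below where they started. Where does the step end? It ends with a -91.6 kcal/mol reaction energy between the separate, relaxed molecules of the two sides, in electronic energy at ωB97M-V/def2-TZVP//B3LYP-D3(BJ)/def2-SVP in the gas phase.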